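`COC(=O)[C@H]1[C@H](C(F)(F)F)[C@@H:8]2[C:1](=O)[O:9][C@H:3]1[CH:5]=[CH:4]2`

Note to self: start from the drawing. C1 is a carbonyl carbon, bonded to O9 and to C8. O9 runs on to C3, so C1 and O9 form a bridge between C8 and C3. The six-membered carbocycle holds C8 and C3, and its one double bond is C4-C5, with C4 on C8 and C5 on C3. Next to C8 stands the ring carbon with the trifluoromethyl group; next to C3 stands the ring carbon with the methyl ester group. Neither group sits on a labelled atom.

The step as drawn: `COC(=O)[C@H]1[C@H](C(F)(F)F)[C@@H:8]2[C:1](=O)[O:9][C@H:3]1[CH:5]=[CH:4]2>>O=[C:1]=[O:9].COC(=O)[C@H]1[C@H](C(F)(F)F)[CH:8]=[CH:4][CH:5]=[CH:3]1`.

As drawn, from left to right, this step is a retro-Diels-Alder loss of carbon dioxide from the bicyclic adduct of a 2-pyrone and an alkene.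

For these notes, bond orders are Wiberg bond orders in the IAO basis.

C8-C1 and C3-O9 break, and C1 and O9 leave as carbon dioxide. O9-C1 rises to a double bond, C8-C4 and C5-C3 rise to double bonds, and C4-C5 drops to a single bond.

The forecaster reasoned that C8-C1 and C3-O9 would both have to stretch in the same transition state, and that this would set the height of the barrier. The forecaster expected electron density to flow toward the carbonyl at C1 as C3-O9 lengthened. It expected the neighbouring double bond to stabilize the carbon side of that break. C8-C1 was thought to be the stronger bond. So C3-O9 should change before C8-C1. The forecaster pictured one stage, a single transition state with no intermediate. It expected that transition state to be central, because both bonds would be partly broken and the new pi system only partly formed.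

Now the path, from the reactant end onward. What follows is electronic energy at B3LYP-D3(BJ)/def2-SVP in the gas phase wherever nothing else is named, with each barrier counted from the minimum at the reactant end of the path. The two bonds to watch are C3-O9 and C8-C1. 1% into the stretch of the path in which the bonds change, the electronic energy at B3LYP-D3(BJ)/def2-SVP in the gas phase stands at 8.3 kcal/mol above the minimum at the reactant end of the path; C8-C1 is 1.53 Å long (bond order 0.92), C3-O9 is 1.61 Å long (0.83).

Where does the transition state lie? The transition state comes at 51% of the stretch of the path in which the bonds change. The blind forecast that the transition state would be central holds: judged by how far the bond changes have come at the transition state, 53% on average (under 40% early, over 60% late), the transition state is central; the per cent of the stretch says where it lies on the way, which is another measure.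

Do C3-O9 and C8-C1 change together or one after the other? The blind forecast that C3-O9 would change before C8-C1 along the path holds: along the path C3-O9 changes before C8-C1. In numbers, C3-O9 is half changed at 39% of the stretch of the path in which the bonds change, and C8-C1 is half changed at 58% of that stretch. At the transition state, C8-C1 is less advanced than C3-O9. For the overall shape of the change, the blind forecast that the path would run in one stage holds: along the path the bonds change in one stage.

How high is the climb? The calculation gives a barrier in electronic energy above the minimum at the reactant end of the path at ωB97M-V/def2-TZVP//B3LYP-D3(BJ)/def2-SVP in the gas phase that comes to 39.9 kcal/mol. On the path itself stands a barrier in electronic energy above the minimum at the reactant end of the path at B3LYP-D3(BJ)/def2-SVP in the gas phase that comes to 32.9 kcal/mol. The blind forecast of 32.0 kcal/mol for the barrier in electronic energy above the minimum at the reactant end of the path at B3LYP-D3(BJ)/def2-SVP in the gas phase lies 0.9 kcal/mol under the calculated value and counts as a hit.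

Back to C3-O9 and C8-C1, beyond the top of the barrier. 96% into the stretch of the path in which the bonds change, the electronic energy at B3LYP-D3(BJ)/def2-SVP in the gas phase stands at 12.0 kcal/mol above the minimum at the reactant end of the path; C8-C1 is 2.36 Å long (bond order 0.09), C3-O9 is 2.44 Å long (0.03).

The point at 96% of that stretch is not the path's end: its energy stands 21.2 kcal/mol above the minimum at the product end of the path. The step comes with a reaction energy of -9.2 kcal/mol in electronic energy between the minima at the two ends of the path at B3LYP-D3(BJ)/def2-SVP in the gas phase.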